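`[H]/N=[C:3](/C)[O:8][CH:6]1C(C)[CH2:7]1`

Which bonds have to be made and broken among C3, O8, C6 and C7 in `[H]/N=[C:3](/C)[O:8][CH:6]1C(C)[CH2:7]1>>[H]/N=[C:3](/C)[CH2:7]C(C)[CH:6]=[O:8]`? The steps of one class all share one pattern of changing bonds between the same elements; in this step a carbon-carbon bond forms, a carbon-carbon bond breaks, a carbon-oxygen bond breaks and a carbon-oxygen single bond becomes a double bond; the members are steps that start from one molecule, taken from two public data sets and computed anew. Membership goes by the changing bonds and by which of them share an atom, not by what else the molecule bears; the largest member has 10 non-hydrogen atoms.

Here is the answer by label: C7-C3 forms, C6-C7 breaks, C3-O8 breaks, and C6-O8 rises to a double bond. What are you starting from? The reactant holds a three-membered carbon ring, with C6, C7 and a third carbon as its corners. That third carbon bears a methyl group and one hydrogen. What sits on C6? One hydrogen and O8, which links the ring to C3. And on C7? Two hydrogens: C7 is the methylene corner of the ring. C3 is an imine carbon: besides O8 it bears a methyl group and a doubly bonded nitrogen, and that nitrogen carries one hydrogen. Which atoms make up the ring at the saddle point? The four reacting atoms C3, O8, C6 and C7 form it. And the product? It is an open chain: C3 bears C7 in place of O8, and C6, with its hydrogen and O8, is now an aldehyde group.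

The two barriers are taken from the minimum at the reactant end of the path; one level serves throughout, B3LYP-D3(BJ)/def2-SVP, for geometries and harmonic frequencies too; free energies are for an ideal gas at 1 atm, 298.15 K; in this class one molecule passes through the saddle point. To reach a free energy of activation the electronic barrier is corrected for zero-point energy, for thermal enthalpy and, through minus the temperature times its change, for entropy. A correction of -2.6 kcal/mol leads from this step's barrier of 76.4 kcal/mol in electronic energy to 73.8 kcal/mol in free energy. 101 of this class's steps give a median correction of -2.6 kcal/mol; their middle four fifths span -4.7 kcal/mol to -1.3 kcal/mol; the step told here lies inside that range. For a further step of the class: its electronic barrier less 2.6 kcal/mol, margin 2.1 kcal/mol: enough in at least four of five counted steps. Checked on this step itself: 73.8 kcal/mol from the rule, 73.8 kcal/mol from the calculation, a distance of 0.0 kcal/mol, inside the margin.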